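`c12[nH]c(cc2n[c:6](cc1)[N:4]([CH3:5])[C:2]([c:1]1ccccc1)=[O:3])-c1n[nH]c2cc(ccc21)C#N`, compound P, starts at a nitrile on a benzene ring fused to a pyrazole, and that pyrazole leads by a single bond into a pyrrole fused to a pyridine. A neural network potential named OrbMol v2 produced both geometries and energies. The pyridine carbon C6 carries N4, which also holds the methyl carbon C5 and the carbonyl carbon C2; C2 bears O3 and the phenyl carbon C1. Each shows a rotation around the bond from carbon to nitrogen of an N-aryl amide. The side of O3 of compound P is held by C5 in the starting form and by C6 in the final form. At the top of the barrier C2-N4 of compound P comes to 1.45 Å; it is 1.38 Å in the starting form and 1.38 Å in the final form. A turn about C2-C1 of compound P comes with the motion, and a turn about N4-C6 of compound P comes with the motion.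

`c1ccccc1N1C[C@H:13](C(=[O:8])C1=O)[C:10]([NH:7][c:9]1ccccc1OC)=[O:11]`, compound Q, starts at a methoxy group on a benzene ring, and the ring carbon beside it, C9, carries N7. N7 holds H7 and the carbonyl carbon C10 with O11; C10 leads to C13, a member of a lactam ring with a phenyl group on its nitrogen, and the ring carbon next to C13 bears the ketone oxygen O8. In the starting form C9 of compound Q stands on the side of O11, and in the final form H7 does. C10-N7 of compound Q is 1.35 Å in the starting form, 1.44 Å at the top of the barrier and 1.36 Å in the final form. The distance H7···O8 of compound Q is 2.1 Å in the starting form, 3.1 Å at the top of the barrier and 4.1 Å in the final form. The group joined through C9-N7 of compound Q turns as well, and the group joined through C10-C13 of compound Q turns as well.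

`N#Cc1cc(CCOc2cc(c3c(oc(cc3=O)C(O)=O)c2)O)cc[c:19]1[NH:16][C:20]([C:17](O)=[O:15])=[O:18]`, compound R, starts at the carboxylic acid of a chromone that also bears a hydroxyl group, and an ether chain runs from that ring system to a benzene ring with a nitrile. The ring carbon beside the nitrile, C19, carries N16, which holds H16 and the carbonyl carbon C20 with O18; C20 leads to the acid carbon C17, which bears a hydroxyl group and O15. In the starting form C19 of compound R stands on the side of O18, and in the final form H16 does. At the top of the barrier C20-N16 of compound R comes to 1.43 Å; it is 1.36 Å in the starting form and 1.36 Å in the final form. At the top of the barrier the contact H16···O15 of compound R comes to 3.9 Å; it is 2.2 Å in the starting form and 3.9 Å in the final form. The group joined through C19-N16 of compound R turns as well, and C20-C17 of compound R turns as well on the way. OrbMol v2 aims to copy ωB97M-V in def2-TZVPD.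

How do the barriers rank across this set? Energies are gas-phase electronic energy, measured from the first minimum. The calculation gives a barrier of 10.1 kcal/mol for compound P. A single starting conformer stands behind each barrier. Further along the set stand a climb of 15.7 kcal/mol to the saddle point for compound Q and a barrier of 20.9 kcal/mol for compound R. Ranked by rising barrier: compound P, compound Q, compound R. The step of compound P ends 1.5 kcal/mol above its start, and the step of compound Q ends 1.6 kcal/mol above its start. One saddle point was computed per molecule, and more may exist. The second minimum of compound R sits 7.5 kcal/mol above the first. These are different molecules, so a gap in barrier need not come from the axis alone.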